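`C[C:5]1=[C:6](c2ccccc2)[C@@H:7]2CC[C@H:9]1[C:8]2=[O:3]>>C[C:5]1=[CH:9]CC[CH:7]=[C:6]1c1ccccc1.[C-:8]#[O+:3]`

`C[C:5]1=[C:6](Oc2ccccc2)[C@H:7]2CC[C@@H:9]1[C:8]2=[O:3]>>C[C:5]1=[CH:9]CC[CH:7]=[C:6]1Oc1ccccc1.[C-:8]#[O+:3]`

Each of the two reactions drawn here, read from left to right, is a cheletropic loss of carbon monoxide from a cyclic ketone to a diene.

The skeleton is common to both, so start there. Each reactant is a bridged bicyclic ketone. A six-membered carbocycle runs from C5 through C6, C7 and two methylene carbons to C9 and back to C5, and the carbonyl carbon C8 spans C7 and C9 as a one-atom bridge, with O3 double-bonded to it. C5 carries a methyl group and is double-bonded to C6.

The bond changes are identical in the phenyl member and the phenoxy member. C7-C8 breaks and C9-C8 breaks, so the bridge departs as one unit. No new bond joins atoms that were apart in the reactant. Within the ring, C7-C6 rises to a double bond, C5-C9 rises to a double bond, and C6-C5 drops to a single bond. C8-O3 rises to a triple bond.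

The one change sits on C6. In the phenyl member, a benzene ring is bonded straight to C6 through one of its carbons. In the phenoxy member, an oxygen stands between C6 and that ring. C6 loses neither of its ring bonds, but its bonds to C5 and C7 both change order, and it is directly next to C7, one of the two atoms that lose the bridge.

Each reaction gives a six-membered ring diene that keeps both substituents, plus carbon monoxide from C8 and O3.

A gap is called only where it is larger than 1.0 kcal/mol; the zero of both barriers is the reactant at its lowest located minimum; all barriers here are electronic energies from one level, B3LYP-D3(BJ)/def2-SVP; both media are asked on one set of geometries, optimised in the gas phase.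

In the gas phase the calculation gives 36.6 kcal/mol for the phenyl member and 33.8 kcal/mol for the phenoxy member; the phenoxy member's is the lower by 2.8 kcal/mol.

In a conductor-like polarizable continuum model of toluene one finds a barrier of 37.8 kcal/mol for the phenyl member and of 34.8 kcal/mol for the phenoxy member, a gap of 3.0 kcal/mol with the phenoxy member as the lower.

The phenyl member's barrier moves by +1.2 kcal/mol from the gas phase to the conductor-like model of toluene, the phenoxy member's by +1.0 kcal/mol; the phenoxy member's barrier less the phenyl member's makes a gap of -2.8 kcal/mol before the change and of -3.0 kcal/mol after, a move of 0.2 kcal/mol.

Over 320 counted pairs, made of 264 reactions of this class, by size, the median move is 1.1 kcal/mol for a barrier and 0.1 kcal/mol for a gap, and eight gaps of ten move by 0.3 kcal/mol or less; among the 131 pairs with a called gap in the gas phase the order is the same in the conductor-like model of toluene for 122, the other way round for none and too close to call for 9; this pair is among those counted.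

For a further pair of this class, what the gap is in the gas phase serves as the estimate in the conductor-like model of toluene, and 0.3 kcal/mol is what eight of ten keep within; a single barrier is another matter: its median move, 1.1 kcal/mol, is at least twice the gap's, 0.1 kcal/mol; what is counted is how the change of medium carries through a pair, not the error of the continuum model.

The gap of this pair moves by 0.2 kcal/mol, which lies within the 0.3 kcal/mol of eight in ten; the phenoxy member has the lower barrier in the gas phase and in the conductor-like model of toluene alike: the order holds.

How often such an estimate holds was counted on some computed cases of the class; for further cases it may hold less often.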